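One bond forms and two break in `COC(=O)c1ccc([S@:2](=[O:5])[S:8][CH:9](C)C)cc1>>COC(=O)c1ccc([S:2][OH:5])cc1.C[C:9](C)=[S:8]`: H9-O5 forms, H9-C9 breaks and S8-S2 breaks. H9 starts on C9, the carbon that also carries two methyl groups and S8. S8 is joined to S2, and S2 carries O5 and the aromatic ring with its ester group. In the products, the former H9 is bonded to O5, S2-O5 drops to a single bond, and C9-S8 rises to a double bond. Two molecules leave the step: `COC(=O)c1ccc(SO)cc1` and `CC(C)=S`.

As drawn, from left to right, this step is a syn elimination of a thiosulfinate over five centres, giving a thiocarbonyl compound and a sulfenic acid.

What do these changes cost, and from where is that cost counted? How much of the number belongs to the level of theory? And where does the step end in energy?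

How high is the saddle point? The level is ωB97M-V/def2-TZVP//B3LYP-D3(BJ)/def2-SVP in the gas phase, the energies are given in electronic energy and a barrier is counted from the reactant at its lowest located minimum, unless something else is named. The step has a 29.6 kcal/mol barrier in electronic energy above the reactant at its lowest located minimum at ωB97M-V/def2-TZVP//B3LYP-D3(BJ)/def2-SVP in the gas phase.

From where is that climb counted? The left side of the reaction holds one molecule, so no pair of partners enters the count. One starting point is the reactant at its lowest located minimum, as above. A second is the minimum at the reactant end of the path, and from there the step shows a 29.6 kcal/mol barrier in electronic energy above the minimum at the reactant end of the path at ωB97M-V/def2-TZVP//B3LYP-D3(BJ)/def2-SVP in the gas phase.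

Does the number stay put when the method changes and the structures do not? The optimised structures remain in place here, and only the energy evaluated on them is new. With the saddle point and the minima on both sides kept as optimised at B3LYP-D3(BJ)/def2-SVP, the barrier in electronic energy above the reactant at its lowest located minimum in the gas phase comes to 16.8 kcal/mol at B3LYP-D3(BJ)/def2-SVP, 27.5 kcal/mol at M06-2X/def2-TZVP, 23.8 kcal/mol at ωB97X-D/6-311+G(d,p), 29.5 kcal/mol at ωB97X-D/def2-TZVP and 29.6 kcal/mol at ωB97M-V/def2-TZVP.

How far does each of these stand from the reference of the geometries themselves? Three comparisons answer this, one level at a time. First, with B3LYP-D3(BJ)/def2-SVP as the reference, M06-2X/def2-TZVP//B3LYP-D3(BJ)/def2-SVP gives a barrier, counted from the reactant at its lowest located minimum, that is 10.7 kcal/mol higher, in electronic energy in the gas phase. Second, with B3LYP-D3(BJ)/def2-SVP as the reference, ωB97X-D/6-311+G(d,p)//B3LYP-D3(BJ)/def2-SVP gives a barrier, counted from the reactant at its lowest located minimum, that is 7.0 kcal/mol higher, in electronic energy in the gas phase. Third, with B3LYP-D3(BJ)/def2-SVP as the reference, ωB97X-D/def2-TZVP//B3LYP-D3(BJ)/def2-SVP gives a barrier, counted from the reactant at its lowest located minimum, that is 12.7 kcal/mol higher, in electronic energy in the gas phase.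

Where does the step lead, once the two molecules of the right side have formed? The step shows a reaction energy that comes to -3.5 kcal/mol in electronic energy between the minima at the two ends of the path at B3LYP-D3(BJ)/def2-SVP in the gas phase. The same path also has a reaction energy that comes to 6.1 kcal/mol in electronic energy between the minima at the two ends of the path at ωB97M-V/def2-TZVP//B3LYP-D3(BJ)/def2-SVP in the gas phase.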